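The groups next to the metal come first, and we put them on the board together with the ketone they meet, an iridium hydride complex and a chromanone: `Clc1cc(Br)c2c(c1)[C:1](=[O:7])C[C@H](CCCN1CCCCC1)O2.[IrH+:4]<-1<-2<-3<-45(<-[NH2:6]CC[N:5]5S(=O)(c5ccc(cc5)C)=O)<-[c]5([c]1([c-]2(C)[c]4([c]53C)C)C)C>>Clc1cc(Br)c2c(c1)[C@H:1]([OH:7])C[C@H](CCCN1CCCCC1)O2.[Ir+:4]1<-2<-3<-4<-5(<-[c]6([c]5([c]4(C)[c]2(C)[c-]63C)C)C)[NH:6]CC[N:5]1S(c1ccc(C)cc1)(=O)=O`

The ligands of Ir4 at the start include pentamethylcyclopentadienyl and a tosylated ethylenediamine. Both nitrogens of that diamine, N5 and N6, sit on Ir4 and form a ring with it, and the sulfonyl group hangs on N5. H4 sits on Ir4 as a hydride, and H6 is one of the two hydrogens on N6. Both geometries and energies are those of a neural network potential, OrbMol v2. The partner carries its carbonyl at C1, with O7 on that carbon, in a ring that also holds an ether oxygen and is fused to a benzene ring bearing chlorine and bromine. A propyl chain with a piperidine at its end hangs on the stereocentre of that ring, and the drawing leaves it untouched. The charges drawn on the metal and on its ring cancel, and the complex is neutral.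

In kind, the step is a transfer of two hydrogens, one from iridium and one from nitrogen, to a carbonyl group. In the end drawing C1 is an alcohol carbon and a new stereocentre, and Ir4 holds its two nitrogens and the ring, with N6 still bearing one hydrogen. As drawn, C1-H4 and O7-H6 form while Ir4-H4 and N6-H6 break.

The drawing leaves questions open. Do ketone and metal complex lie apart at either end of the step? Where are the hydride and the proton at the saddle point? How much energy does the step ask for, and where does it end? At the start and at the end the two drawn molecules make up a single complex. The hydride still bridges metal and carbon at the saddle point, nearer to carbon, while the proton is on the move.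

We now walk through the lengths, starting with the hydride. Ir4-H4 is 1.59 Å in the starting form and 1.90 Å at the top of the barrier. At the top of the barrier C1-H4 is 1.24 Å, in the final form 1.10 Å. The proton comes next. In the starting form N6-H6 is 1.02 Å, at the top of the barrier 1.20 Å. The saddle-point length of O7-H6 is left out, as the method fixes it less well. O7-H6 is 0.97 Å in the final form. The angle N6-H6-O7 is 167° at the top of the barrier. What do the carbonyl and the nitrogens on the metal do along the way? O7-C1 moves from 1.22 Å through 1.32 Å at the top of the barrier to 1.41 Å. Ir4-N6 goes from 2.14 Å in the starting form to 2.09 Å at the top of the barrier and to 1.98 Å in the final form. At the top of the barrier Ir4-N5 comes to 2.10 Å; it is 2.14 Å in the starting form and 2.02 Å in the final form.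

We turn to the energies. OrbMol v2 imitates ωB97M-V/def2-TZVPD; a small network taught at that level on like steps corrected its electronic energies. Zero-point energy is not part of the electronic energies, while a hydrogen moves in this step. Gas-phase electronic energy is meant, measured from the starting minimum. This step has a barrier that comes to 22.2 kcal/mol. Just one starting arrangement and conformer of the partners was followed. The step ends 10.0 kcal/mol above its start. The alcohol and the iridium complex face a return barrier of 12.2 kcal/mol.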